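A: This molecule holds a purine, a fused pair of rings, with a benzene ring attached straight to its imidazole carbon and a cyclohexane ring reached through an alkyne. The benzene ring carries a trifluoromethyl group, and the purine also carries a methyl group on nitrogen and an amino group.

B: Here it is: `[C:8]([C:5]1([CH2:2][CH2:1][CH2:7][CH2:6][CH2:4]1)[OH:3])#Cc1nc(N)c2nc(-c3cc(C(F)(F)F)ccc3)n(c2n1)C`. The moving atoms are the ring carbons C5-C4-C6-C7-C1-C2, and C5 also holds the hydroxyl oxygen O3 and the alkyne carbon C8.

A: The motion is a cyclohexane ring leaving its chair. Every bond stays in place from start to end.

B: The neural network potential OrbMol v2 provided the coordinates and energies. From the chair the ring goes over to a twist-boat. The chair is the one in which C8 on C5 is equatorial and O3 on C5 is axial.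

A: The forecaster, given only the drawing and the motion, took the parent ring as the baseline and reasoned that leaving the chair meant crossing a half-chair-like crest, where several ring bonds were forced towards eclipsing and the ring angles widened. The twist-boat was placed above the chair, for it kept some eclipsing and flagpole-type crowding. The alkynyl rod at C8 was judged slim, and the heteroaromatic system far down it was treated as a spectator with no real contact with the ring. The axial hydroxyl O3 was seen to suffer mild contacts with hydrogens on C6 and C1, which lifted the starting chair a little, and the twist-boat was thought to relieve them partly by splaying its substituent positions. Angle changes at the tetrasubstituted C5 and a weak contact between the hydroxyl hydrogen and the alkyne were set aside as minor. The forecaster therefore committed to a barrier slightly below the parent value and a modestly reduced twist-boat energy.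

B: Gas-phase electronic energy is meant, counted from the starting minimum.

A: The search located a saddle point 11.3 kcal/mol above the start. The path was traced from a single initial conformer.

B: For the barrier the forecast came to 10.2 kcal/mol, 1.1 kcal/mol too low.

A: The second minimum sits 5.2 kcal/mol above the first. The guess for end minus start, 5.4 kcal/mol, came out 0.2 kcal/mol too high.

B: The twist-boat returns to the chair across 6.1 kcal/mol for the reverse step. The ring's puckering amplitude goes from 0.57 Å in the chair to 0.58 Å at the saddle and to 0.79 Å in the twist-boat.

A: The potential mimics ωB97M-V with def2-TZVPD.

B: Whether this chair is the lower of the two was not computed. The step stops before the opposite chair, which was not computed.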